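`CC[C@@:1]1([Cl:8])[N:5]=[N:9]1`

Bonds to be made: none between atoms that start apart; bonds to be broken: C1-N5 and C1-N9, in `CC[C@@:1]1([Cl:8])[N:5]=[N:9]1>>CC[C:1][Cl:8].[N:5]#[N:9]`. The step drawn here, read from left to right, is a loss of dinitrogen from a diazirine to a carbene.

The reactant `CC[C:1]1([Cl:8])[N:5]=[N:9]1` is a small neutral molecule built around a three-membered ring of C1, N5 and N9. C1 is the ring carbon, and N5 and N9 are the two ring nitrogens, joined to each other by a double bond. Each nitrogen has a single bond to C1 and carries nothing beyond the ring. C1 is a saturated carbon with four single bonds: two go into the ring, to N5 and N9, one goes to the chlorine Cl8, and one goes to an ethyl group, an unbranched chain of two carbons. No formal charge stands on any atom as drawn, and the molecule holds no other ring and no other multiple bond.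

Two bonds break in this step, C1-N5 and C1-N9, both at the same carbon, and with them the ring is gone. The ethyl group and Cl8 stay on C1, and no hydrogen changes place.

The step gives two molecules. One, `[N:5]#[N:9]`, holds N5 and N9 alone, with a triple bond between them where the ring had a double bond. The other, `CC[C:1][Cl:8]`, has C1 with just two bonds, to Cl8 and to the ethyl group.

The geometries come from B3LYP-D3(BJ)/def2-SVP; the barriers, electronic energies in the gas phase, count from the reactant at its lowest located minimum. This step's barrier is 34.8 kcal/mol at B3LYP/def2-SVP and 34.2 kcal/mol at B3LYP-D3(BJ)/def2-SVP: it moves by -0.6 kcal/mol. In its class, 53 steps computed alike, the same change comes to -0.3 kcal/mol in the median and to between -0.9 kcal/mol and +0.6 kcal/mol in eight of ten: this step lies inside that span. The class's median move, -0.3 kcal/mol, is small: what counts on a next step of this class computed alike is the allowance: the barrier at B3LYP/def2-SVP with the median added came within 0.9 kcal/mol of the barrier at B3LYP-D3(BJ)/def2-SVP in eight of ten or more of these steps. This step's own sum, 34.5 kcal/mol, misses its barrier at B3LYP-D3(BJ)/def2-SVP by 0.3 kcal/mol: within the allowance; taken as it is, the barrier at B3LYP/def2-SVP misses that at B3LYP-D3(BJ)/def2-SVP by 0.6 kcal/mol; this step is one of the 53 steps counted.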